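`O[C:1](O)=[O:7].C/[CH:2]=[CH:8]\N`

This case centres on a ring of four atoms at the saddle point, made up of C1, O7, C2 and C8, in the reaction `O[C:1](O)=[O:7].C/[CH:2]=[CH:8]\N>>C[C@H:2]1[O:7][C:1](O)(O)[C@H:8]1N`. The left side holds two separate molecules. In one, the double bond C1-O7 stands at a carbon that also bears two hydroxyl groups; in the other, the double bond C8-C2 carries a methyl group on C2 and an amino group on C8. The right side holds one molecule, whose drawn ring contains four atoms and keeps both hydroxyl groups on C1. Reading across the arrow, C8-C1 and C2-O7 form as new bonds, while C8-C2 and C1-O7 each drop to a single bond.

The saddle point and the minima on both sides were optimised at B3LYP-D3(BJ)/def2-SVP in the gas phase, and every other level named below is a single point on those geometries. Two questions are open for this one saddle point. How far does its barrier differ from level to level, and what does the dispersion term contribute? For the energies that enter now, the level is B3LYP-D3(BJ)/def2-SVP in the gas phase and the energies are given in electronic energy, unless something else is named; a barrier is counted from the separated molecules.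

The shifts come before the barriers, beginning with the dispersion term. In the calculation, at B3LYP-D3(BJ)/def2-SVP, in electronic energy, the D3(BJ) dispersion term lowers the barrier, counted from the separated molecules, by 5.7 kcal/mol. Next comes the remaining single-point level: set against B3LYP-D3(BJ)/def2-SVP, ωB97M-V/def2-TZVP//B3LYP-D3(BJ)/def2-SVP moves the barrier, counted from the separated molecules, by 0.8 kcal/mol, which counts as about the same, both in electronic energy in the gas phase.

How high, then, is the barrier at each of these levels? In the calculation, keeping the structures of the saddle point and of the minima on both sides as B3LYP-D3(BJ)/def2-SVP gave them, the barrier in electronic energy above the separated molecules in the gas phase is 63.1 kcal/mol at B3LYP-D3(BJ)/def2-SVP, 68.8 kcal/mol at B3LYP/def2-SVP and 64.0 kcal/mol at ωB97M-V/def2-TZVP.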